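This discussion takes up `[H]/[N:3]=[C:5](N)/[C:7](C)=[CH:1]\C.C[CH3:12]>>C[CH:1]([C:7](C)=[C:5](N)[NH2:3])[CH2:12]C`, the first reaction, and `O[C:4](O)=[CH2:6].C[C:13](C)=[CH2:9]>>C[C:13]1(C)[CH2:6][C:4](O)(O)[CH2:9]1`, the second. The named atoms of the first reaction sit in two partners. One partner is `[H]/[N:3]=[C:5](N)/[C:7](C)=[CH:1]\C`, an open chain. In it N3 is an imine nitrogen carrying one hydrogen, and C5 is the imine carbon, which also carries an amino group. C7 is an alkene carbon carrying a methyl group, and C1 is the alkene carbon at the far end, carrying one hydrogen and a methyl group. Read along the labels, the chain runs N3, C5, C7, C1, with a double bond at each end and a single bond between them. The other partner is `C[CH3:12]`, ethane. Its label marks one carbon, C12, one of whose hydrogens is here called H12; the other methyl carbon stays unlabelled.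

The named atoms of the second reaction are all carbons of double bonds. One partner is `O[C:4](O)=[CH2:6]`, in which C4 carries two hydroxyl groups and C6 is the methylene end of the same double bond. The other partner is `C[C:13](C)=[CH2:9]`, in which C13 carries two methyl groups and C9 is the methylene end. No labelled atom in this reaction is a hydrogen.

Where do the labels go across each arrow? In the open chain and ethane, two bonds form, C1-C12 and N3-H12, and one bond breaks, C12-H12. H12 thus goes from C12 to N3, and C12 ends up bonded to C1. Along the chain, C5-N3 drops to a single bond, C5-C7 rises to a double bond and C1-C7 drops to a single bond. The amino group on C5 and the methyl groups on C7 and C1 stay where they are drawn. The product is `C[CH:1]([C:7](C)=[C:5](N)[NH2:3])[CH2:12]C`. N3 is now an amino nitrogen bearing two hydrogens, the former H12 among them, and C5 carries two amino groups. C1 has become a saturated carbon carrying a hydrogen, a methyl group and an ethyl group, of which C12 is the methylene carbon. At the transition state of the first reaction the reacting atoms form a ring of six atoms, and the six named atoms make up that ring.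

Across the other arrow, two bonds form, C13-C6 and C9-C4, and no bond breaks. The new bonds pair the partners crosswise. C13, the carbon with the two methyl groups, bonds to C6, a methylene end. C9, the other methylene end, bonds to C4, the carbon with the two hydroxyl groups. C13-C9 drops to a single bond, and C4-C6 drops to a single bond. The methyl groups and the hydroxyl groups stay on the carbons that carried them. The product is `C[C:13]1(C)[CH2:6][C:4](O)(O)[CH2:9]1`, a four-membered ring of carbon atoms running C13, C6, C4, C9, with C13 and C4 across the ring from each other. It holds no double bond. At the transition state of the second reaction the reacting atoms form a ring of four atoms.

The drawings can now be laid side by side. Both reactions make a new carbon-carbon bond at a carbon of a double bond. The first reaction makes one such bond and one new bond to nitrogen; the second makes two new carbon-carbon bonds. The first reaction ends in an open chain with a double bond in a new position, and the second ends in a ring. Nitrogen stands in the reacting chain of the first reaction, while the oxygens of the second stand in hydroxyl groups outside the bonds that change. Hydrogens sit all over both drawings: on methyl groups, on amino groups and on ethane in the first reaction, and on methyl groups, methylene ends and hydroxyl groups in the second.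

Set beside each other as drawn, one or more of the bonds that form or break in the first reaction end at a hydrogen atom, in the second reaction none does; both start from two molecules and end as one; the two are paired because their electronic barriers lie within 5.0 kcal/mol, their heavy atoms within three, they share no molecule and are not of one class.

All barriers here stand at ωB97M-V/def2-TZVP on geometries from B3LYP-D3(BJ)/def2-SVP in the gas phase; each barrier is counted from the separated molecules. A frequency calculation at B3LYP-D3(BJ)/def2-SVP gives the zero-point and thermal terms; the temperature is 298.15 K.

The barrier of the first reaction, kind by kind, in kcal/mol: 54.8 (electronic energy), 52.9 (with zero-point energy), 52.3 (enthalpy), 63.7 (free energy, harmonic, 1 atm), 62.0 (free energy, low modes after Grimme, 1 M).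

For the second reaction, in kcal/mol: 59.8 in electronic energy, 60.1 with zero-point energy, 59.2 as an enthalpy, 72.5 as a free energy (harmonic, 1 atm), 71.0 as a free energy (low modes after Grimme, 1 M).

Moving the standard state from 1 atm to 1 M lowers both free-energy barriers by 1.9 kcal/mol at 298.15 K (RT ln 24.46): in each reaction two molecules become one saddle point. What is left of the last step once the standard state is set aside, about +0.2 in the first reaction and about +0.3 kcal/mol in the second, is the low modes' treatment after Grimme.

In electronic energy the second reaction's barrier is the higher by 5.0 kcal/mol, in free energy (low modes after Grimme, 1 M) by 9.0 kcal/mol: the gap has grown by 4.0 kcal/mol. Zero-point energy changes the first reaction's barrier less the second's by -2.2, the step to enthalpy by +0.3, the step to free energy by -1.9 and the last step by -0.2 kcal/mol; a plus raises the first reaction's barrier against the second's. No other step moves the gap as far as zero-point energy does; among pairs of this kind (a hydrogen at the changing bonds in one reaction alone; both from two molecules to one) chosen as this one is, computed alike, in which one step leads at all, it is that step in 57 of every 100. Adding zero-point energy moves the first reaction's barrier by -1.9 and the second reaction's by +0.3 kcal/mol: the first reaction's step is the lower.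

C12-H12 is a carbon-hydrogen bond of ethane as drawn, at the carbon that C1 bonds to. As drawn, the first reaction starts with sixteen bonds to hydrogen, the second with twelve. The first reaction has sixteen modes above 2,500 cm-1 in the two separate molecules and fifteen at the saddle point; the second has twelve and twelve; in both the first count equals the number of bonds to hydrogen atoms; C12-H12, the one bond to hydrogen that breaks in the first reaction, stands beside one such mode that is missing at its saddle point; the second reaction has no bond to hydrogen that breaks and keeps every such mode. The first reaction's zero-point step has -4.7 from the modes above 2,500 cm-1 and +2.8 kcal/mol from all other modes together, the second's -0.5 and +0.8 kcal/mol: the part of the modes above 2,500 cm-1 is the lower in the first reaction. As in 67 of 100 pairs of this kind, the reaction with a hydrogen among the atoms whose bonds form or break has the lower zero-point step; this share is counted over all pairs of the kind, and asks only which zero-point step is the lower. In the first reaction one stretch of a bond to hydrogen, a mode above 2,500 cm-1, is there in the two separate molecules and not at the saddle point: that of the bond that breaks; its zero-point energy comes off the barrier; all other modes together close again 2.0 kcal/mol of the gap of 4.2 kcal/mol that the modes above 2,500 cm-1 put between the two zero-point steps.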